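Bonds to make and break in `CC(C)C[CH:4]=[CH2:5].C[C:9](=[O:2])[O:6][OH:3]>>CC(C)C[C@H:4]1[CH2:5][O:3]1.C[C:9]([OH:2])=[O:6]`: C5-O3, C4-O3 and H3-O2 form; O3-H3 and O3-O6 break. That is three bonds formed and two broken, all in the same step.

Start with the partners. The alkene `[CH2:5]=[CH:4]CC(C)C` supplies the two carbons: C4 carries the isobutyl group, C5 is the methylene end, and the two share a double bond. The peracid `C[C:9](=[O:2])[O:6][OH:3]` supplies everything else: a methyl group on C9, O2 double-bonded to C9, O6 single-bonded to C9, and O3 bonded to O6 and to H3.

Now O3. In the peracid its two neighbours are O6 and H3. In the epoxide `CC(C)C[C@H:4]1[CH2:5][O:3]1` its two neighbours are C4 and C5. So O3 keeps two bonds and swaps both neighbours, and it is the one atom that crosses from the peracid to the alkene. The product carries a three-membered ring of two carbons and one oxygen. C5-C4 drops to a single bond. Each alkene carbon gains one bond to O3 and gives up one bond to the other carbon, so the count at C4 and C5 stays at four. C4 keeps its isobutyl group and is drawn as a stereocentre.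

Then the other fragment. In `C[C:9](=[O:6])[OH:2]` O2 carries the former H3 and is single-bonded to C9, while O6 is double-bonded to C9. C9-O2 drops to a single bond, and O6-C9 rises to a double bond. The two oxygens on C9 trade roles: the carbonyl oxygen of the peracid ends as the hydroxyl oxygen of acetic acid, and the oxygen once bonded to O3 ends as the carbonyl oxygen. C9 keeps its methyl group and both of these oxygens on each side of the arrow.

Energies are electronic, at B3LYP-D3(BJ)/def2-SVP; the barrier is counted from the complex of the two partners; each number in a solvent rests on single points at the gas-phase geometries and is set against the gas phase; 0.5 kcal/mol or less counts as about the same. The calculation gives a barrier of 19.2 kcal/mol in the gas phase. The conductor-like model lowers the barrier by 3.5 kcal/mol in acetonitrile and lowers it by 1.9 kcal/mol in toluene. SMD lowers the barrier by 2.5 kcal/mol in acetonitrile and lowers it by 1.4 kcal/mol in toluene. The two continuum models part most for acetonitrile: SMD gives a barrier 1.0 kcal/mol higher than the conductor-like model. Charges are IAO charges. The named atoms are C4 and C5 of the alkene and O2, O3, O6, C9 and H3 of the peracid; at them C5-O3, C4-O3 and H3-O2 form, O3-H3 and O3-O6 break, C5-C4 and C9-O2 drop to single bonds, and O6-C9 rises to a double bond. Signs aside, the named atoms bear about as much charge at the transition state as at the reactant end of the path. In every 100 steps computed alike whose named atoms bear about as much charge, signs aside, at the transition state, acetonitrile in the conductor-like model lowers the barrier in 51, raises it in 16 and leaves it about the same in 33: this step belongs to the 51 with the lower barrier; in SMD acetonitrile lowers this step's barrier.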